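The bonds to be made and broken can be read from the labels of `C[C:6](Cl)=[C:1]=O.CC[C:3](C)=[C:4]=O>>CC[C@:3]1(C)[C:1](=O)[C@@:6](C)(Cl)[C:4]1=O`.

As drawn, from left to right, this step is a [2+2] cycloaddition of two ketenes to a cyclobutane-1,3-dione.

What does each molecule bring to the step? One ketene is `C[C:6](Cl)=[C:1]=O`. Its C6 bears a methyl group and a chlorine atom, and it is joined by a double bond to C1, which in turn carries a doubly bonded oxygen. The other ketene is `CC[C:3](C)=[C:4]=O`. Its C3 bears an ethyl group and a methyl group, and it is joined by a double bond to C4, which also carries a doubly bonded oxygen. None of the four reacting carbons bears a hydrogen.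

Which atoms become linked? C6-C4 forms, joining the carbon with the chlorine atom to the carbonyl carbon of the other ketene. C1-C3 forms as well, joining the carbonyl carbon of the chlorinated ketene to the carbon with the ethyl group. Each new bond therefore links a substituted carbon of one molecule to a carbonyl carbon of the other.

What becomes of the existing bonds? C6-C1 drops to a single bond, and C3-C4 drops to a single bond. The carbon-oxygen double bonds at C1 and C4 stand on both sides of the reaction as drawn, and no bond breaks.

What is new in the product? In `CC[C@:3]1(C)[C:1](=O)[C@@:6](C)(Cl)[C:4]1=O`, a four-membered carbon ring runs through C3, C1, C6 and C4. Carbonyl carbons alternate in it with two fully substituted carbons, and both C3 and C6 are drawn as stereocentres.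

Counted from the separated molecules; in this class two molecules meet at the saddle point; all at B3LYP-D3(BJ)/def2-SVP in the gas phase, the geometries and harmonic frequencies too. Zero-point energy is what a molecule's vibrations keep at absolute zero; a barrier takes in its change from starting point to saddle point. 15.5 kcal/mol in electronic energy, 16.3 kcal/mol with zero-point energy: a correction of +0.8 kcal/mol. Over 99 counted reactions of the class: a median of +1.2 kcal/mol, +0.7 kcal/mol to +1.7 kcal/mol for four in five. Adding 1.2 kcal/mol to the electronic barrier of each of these reactions gave the one with zero-point energy to within 0.5 kcal/mol in at least four cases in five: the margin to keep. Here: 15.5 kcal/mol plus 1.2 kcal/mol makes 16.7 kcal/mol, against 16.3 kcal/mol computed: 0.4 kcal/mol apart, inside the margin.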